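Let us put both molecules on the board and read them before anything else: `C[Si](C)(C)[N:1]=[N+:8]=[N-:4]` and `CCOC[C:6]#[CH:3]`. On the azide, N1 carries the trimethylsilyl group, N8 sits in the middle with a formal positive charge, and N4 is the bare end with a formal negative charge. On the alkyne, C6 bears the ethoxymethyl group and C3 bears only a hydrogen. C3 and C6 are joined by the triple bond.

We can join these two chains into a ring in two ways, and each way makes two new bonds. We call one the substituted carbon at terminal nitrogen path: `C[Si](C)(C)[N:1]=[N+:8]=[N-:4].CCOC[C:6]#[CH:3]>>CCOC[c:6]1[n:4][n:8][n:1]([Si](C)(C)C)[cH:3]1`. Here N1-C3 forms and N4-C6 forms, and we arrive at `CCOC[c:6]1[cH:3][n:1]([Si](C)(C)C)[n:8][n:4]1`. In that ring of five atoms, C3 with its hydrogen stands between the silyl-bearing N1 and the C6 that bears the ethoxymethyl group. We call the other the substituted carbon at substituted nitrogen path: `C[Si](C)(C)[N:1]=[N+:8]=[N-:4].CCOC[C:6]#[CH:3]>>CCOC[c:6]1[n:1]([Si](C)(C)C)[n:8][n:4][cH:3]1`. Here N1-C6 forms and N4-C3 forms, and we arrive at `CCOCc1cnnn1[Si](C)(C)C`. In this ring, the two atoms that bear the groups are bonded directly to each other.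

What might we look for, with only these drawings in hand? The forecaster reasoned that the silyl group and the ethoxymethyl group would sit side by side at the transition state when C6 joins N1, and that this contact would raise the barrier. It reasoned that the other path would relieve that contact, with the two groups across the ring from each other. The forecaster argued that the ether oxygen would pull electrons through the methylene and leave the alkyne mildly electron poor. It reasoned that the azide's filled orbital would be largest on N1 and that the alkyne's empty orbital would be largest on C3. The favoured first contact should then be N1 with C3. The forecaster expected that the substituted carbon at terminal nitrogen path would have the lower barrier, and it guessed a gap in that direction.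

The setting, unless another is named: electronic energy, ωB97M-V/def2-TZVP//B3LYP-D3(BJ)/def2-SVP, the gas phase, with a barrier measured from the separated molecules. The blind forecast that the substituted carbon at terminal nitrogen path would have the lower barrier does not hold: the barrier in electronic energy above the separated molecules at ωB97M-V/def2-TZVP//B3LYP-D3(BJ)/def2-SVP in the gas phase on the substituted carbon at terminal nitrogen path, 21.6 kcal/mol, is higher than that on the substituted carbon at substituted nitrogen path, 20.3 kcal/mol. Now the size of the gap: the blind forecast of 1.5 kcal/mol for the gap by which the substituted carbon at terminal nitrogen path would lie below the other, both barriers taken in electronic energy above the separated molecules at ωB97M-V/def2-TZVP//B3LYP-D3(BJ)/def2-SVP in the gas phase, came out 2.8 kcal/mol too large.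

Let us follow each path to its saddle point, where the reacting atoms form a ring of five atoms in both cases. Before we ask how far each new bond has come, a word on our yardstick: the bond orders are of Wiberg's kind, in the IAO basis, at B3LYP-D3(BJ)/def2-SVP.

Take the substituted carbon at terminal nitrogen path. Its optimised structure has N1-C3 at 2.14 Å and N4-C6 at 2.17 Å at the transition state of the substituted carbon at terminal nitrogen path. On the board we now add the bond orders: N1-C3 stands at 24% of its change in bond order, and N4-C6 stands at 23% of its change in bond order. Comparing the two new bonds of this saddle point, at the transition state of the substituted carbon at terminal nitrogen path, N1-C3 and N4-C6 are about equally far along.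

We turn to the substituted carbon at substituted nitrogen path. There, N4-C3 at the transition state of the substituted carbon at substituted nitrogen path, 2.13 Å, is shorter than N1-C6, 2.17 Å. The bond orders come next: N1-C6 stands at 23% of its change in bond order at the transition state of the substituted carbon at substituted nitrogen path, and N4-C3 stands at 25% of its change in bond order. For this pair of new bonds, N4-C3 and N1-C6 are about equally far along at the transition state of the substituted carbon at substituted nitrogen path. Placing each saddle point along its own path, the transition state is early in both paths.

We can now set the two paths against each other. The substituted carbon at substituted nitrogen path is favoured over the substituted carbon at terminal nitrogen path, of the paths computed. In the calculation, the barrier in electronic energy above the separated molecules at ωB97M-V/def2-TZVP//B3LYP-D3(BJ)/def2-SVP in the gas phase of the substituted carbon at terminal nitrogen path lies 1.3 kcal/mol above that of the substituted carbon at substituted nitrogen path.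

What about the two products on the board? The reaction energy in electronic energy between the separate, relaxed molecules of the two sides at ωB97M-V/def2-TZVP//B3LYP-D3(BJ)/def2-SVP in the gas phase on the substituted carbon at terminal nitrogen path, -68.1 kcal/mol, is higher than that on the substituted carbon at substituted nitrogen path, -70.2 kcal/mol.

One more look at the two barriers, this time with the method behind the geometries: the barrier in electronic energy above the separated molecules at B3LYP-D3(BJ)/def2-SVP in the gas phase on the substituted carbon at terminal nitrogen path, 16.0 kcal/mol, is higher than that on the substituted carbon at substituted nitrogen path, 12.7 kcal/mol.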